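`C/[CH:5]=[N+:4](/C)[O-:7].C[C:8]#[C:3]C1CCC1`

Let us draw a ring of five atoms on the board: C5, N4, O7, C8 and C3. These are the reacting atoms, and the bonds we follow today run around that ring. Underneath it we write the step as drawn: `C/[CH:5]=[N+:4](/C)[O-:7].C[C:8]#[C:3]C1CCC1>>C[C@H:5]1[N:4](C)[O:7][C:8](C)=[C:3]1C1CCC1`. The step drawn here, read from left to right, is a 1,3-dipolar cycloaddition of a nitrone to an alkyne.

Take the left side of the arrow atom by atom. The nitrone has C5, which carries a methyl group and a hydrogen and stands double-bonded to N4. N4 carries a methyl group of its own and the formal positive charge, and O7, bonded to N4, has the formal negative charge. The alkyne has C8 and C3 joined by the triple bond, with a methyl group on C8 and a cyclobutyl group on C3.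

On the right side of the arrow the same five atoms are closed into one ring. C5 is now bonded to C3, and O7 is now bonded to C8. Two bonds form, then: C5-C3 and O7-C8. C5-N4 drops to a single bond, and C3-C8 drops to a double bond, which stands inside the new ring. The product is drawn with no formal charges on N4 or O7. C5 is now a stereocentre, with its hydrogen, its methyl group, N4 and C3 around it.

Two conventions go on the board next. Energies are given in electronic energy at B3LYP-D3(BJ)/def2-SVP in the gas phase and a barrier is counted from the complex of the two partners, unless something else is named. Also, the bond orders are of Wiberg's kind, in the IAO basis.

Now we walk the path from the reactant end. Where does the transition state lie? The transition state comes at 40% of the stretch of the path in which the bonds change. We put a finger on C5-C3 and O7-C8 at that saddle point: 40% into the stretch of the path in which the bonds change, the electronic energy at B3LYP-D3(BJ)/def2-SVP in the gas phase stands at 18.9 kcal/mol above the complex of the two partners; C5-C3 is 2.18 Å long (bond order 0.34), O7-C8 is 2.14 Å long (0.30).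

How high is the climb to it? In the calculation we meet an 18.9 kcal/mol barrier above the complex of the two partners, in electronic energy at B3LYP-D3(BJ)/def2-SVP in the gas phase. Beside it stands a 21.7 kcal/mol barrier above the complex of the two partners, in electronic energy at ωB97M-V/def2-TZVP//B3LYP-D3(BJ)/def2-SVP in the gas phase.

Is this transition state early or late? Early or late is judged here by the bond orders: on average the two forming bonds have come 32% of their way at the transition state (early under 40%, late over 60%), which makes it early; the place on the way, in per cent of the stretch, is a second measure. The path runs in one stage.

Then we move along the path and put the finger on C5-C3 and O7-C8 again. 96% into the stretch of the path in which the bonds change, the electronic energy at B3LYP-D3(BJ)/def2-SVP in the gas phase stands at 22.5 kcal/mol below the complex of the two partners; C5-C3 is 1.58 Å long (bond order 0.93), O7-C8 is 1.50 Å long (0.93). From the point at 96% of that stretch the energy has 15.3 kcal/mol yet to fall to the minimum at the product end of the path. The calculation gives a reaction energy that comes to -37.8 kcal/mol between the minima at the two ends of the path, in electronic energy at B3LYP-D3(BJ)/def2-SVP in the gas phase.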